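`FC(F)/[CH:8]=[CH:4]\[O:7][CH2:3][CH:5]=[CH2:9]`

A difluoromethyl group sits on C8, one end of the carbon-carbon double bond in the ether `FC(F)/[CH:8]=[CH:4]\[O:7][CH2:3][CH:5]=[CH2:9]`, and it is the only substituent on the reacting atoms other than hydrogen. C8 also carries one hydrogen. Its partner in the double bond, C4, bears one hydrogen and the ether oxygen O7. The double bond is drawn cis, with the difluoromethyl group and O7 on the same side of it. O7 is also bonded to C3, the methylene carbon of an allyl group; C3 is attached to C5, and C5 is double-bonded to the terminal methylene carbon C9. The reacting atoms thus make up an open chain of six, running C8, C4, O7, C3, C5, C9, with a double bond near each end.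

The reaction joins the two ends of this chain: C8-C9 forms and O7-C3 breaks in the same step, through a transition state in which the reacting atoms form a chair-shaped ring of six atoms. In that step C4-O7 rises to a double bond, C3-C5 rises to a double bond, C8-C4 drops to a single bond, and C5-C9 drops to a single bond.

The product, `[CH2:3]=[CH:5][CH2:9][C@H:8]([CH:4]=[O:7])C(F)F`, is an aldehyde and holds no ether link. O7 ends up as the aldehyde oxygen on C4. The difluoromethyl group stays on C8, which now bears four different groups: hydrogen, the difluoromethyl group, the aldehyde group and the allyl chain. That chain starts at C9, now a methylene carbon between C8 and C5, and ends at C3, now the terminal methylene carbon. C8 is a stereocentre, drawn with one configuration.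

This reaction's class has a card, which rests on 51 reactions of our own computing; each is, as drawn, a Claisen-type [3,3]-sigmatropic rearrangement of an allyl vinyl or allyl aryl ether, sulfide or amine, and has a path that joins its two ends; all of them are computed here along the path that passes through a chair-shaped saddle point, start from a 1-substituted allyl vinyl ether, and vary in the (Z) group on the end carbon of the vinyl part. The level is ωB97M-V/def2-TZVP//B3LYP-D3(BJ)/def2-SVP in the gas phase, the energies are electronic, and a barrier counts from the minimum at the reactant end of the path. From 29.6 kcal/mol to 32.0 kcal/mol run the middle eight tenths of the card's barriers; the median of all is 31.1 kcal/mol. How far such an estimate carries, the members show: left out in turn and given the median of the others, they are missed by 0.8 kcal/mol on the mean; for 94% of them the estimate lies within two kcal/mol. For this reaction the estimate, the median of the other members, is 31.2 kcal/mol. The barrier from the calculation itself is 31.0 kcal/mol. That lies inside the span of the card's middle eight tenths. The estimate came out 0.2 kcal/mol too high, a miss smaller than the card's mean error of 0.8 kcal/mol. At the saddle point, C8-C9 measures 2.38 Å to 2.48 Å in eight of ten of the card's reactions, 2.42 Å by the card's estimate and 2.38 Å in the calculation; O7-C3 measures 1.93 Å to 2.01 Å in eight of ten of the card's reactions, 1.98 Å by the card's estimate and 1.94 Å in the calculation. The saddle point is central, judged by how far the bond changes have come.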